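You sit today where the forecaster sat. You can see the structures, the list of bonds that change, the level and the medium. You cannot see a single number from the calculation: no energy, no length, no bond order. So let us begin with the drawing, which is all anybody has at this stage. The step as drawn is `C[C@H:5]1[C:1](=[O:6])[CH2:3][CH:8]=[C:2]1C(F)(F)F>>C/[CH:5]=[C:2](\C(F)(F)F)[CH:8]=[CH2:3].[C-:1]#[O+:6]`.

The step drawn here, read from left to right, is a cheletropic loss of carbon monoxide from a cyclic ketone to a diene.

What is in front of you? The reactant is a five-membered ring. Walk round it: C1 is the carbonyl carbon and carries O6. On one side of C1 stands C5, which bears the methyl group. On the other side stands C3, a methylene. C3 leads on to C8, and C8 shares the ring double bond with C2, which bears the trifluoromethyl group and closes the ring back to C5.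

Which bonds have to change? C5-C1 and C3-C1 break, so C1 leaves with O6 as carbon monoxide. C5-C2 rises to a double bond, C8-C3 rises to a double bond, and C2-C8 drops to a single bond. The four carbons C5, C2, C8 and C3 end up as the diene.

What did the forecaster make of this? It reasoned that two sigma bonds would have to stretch before the diene and the triple bond of carbon monoxide could pay them back. It guessed the height of the barrier from that cost. The forecaster reasoned that the methyl group would help C5 carry partial radical or cationic character, so C5-C1 should be longer than C3-C1 at the transition state. The forecaster pictured both bonds stretched yet still interacting and the diene partly formed. It concluded that the transition state should sit centrally between reactant and products.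

Now the calculation takes over, and energies are given in free energy (low modes after Grimme, 1 M) at ωB97M-V/def2-TZVP//B3LYP-D3(BJ)/def2-SVP in the gas phase, unless something else is named, and a barrier is counted from the reactant at its lowest located minimum. Start with the balance of the whole step: the calculation arrives at a reaction energy of 14.0 kcal/mol in free energy (low modes after Grimme, 1 M) between the separate, relaxed molecules of the two sides at ωB97M-V/def2-TZVP//B3LYP-D3(BJ)/def2-SVP in the gas phase.

And how high is the pass on the way there? The barrier in free energy (low modes after Grimme, 1 M) above the reactant at its lowest located minimum in the gas phase, always with the saddle point and the minima on both sides as optimised at B3LYP-D3(BJ)/def2-SVP, comes to 49.1 kcal/mol at B3LYP-D3(BJ)/def2-SVP, 48.2 kcal/mol at B3LYP/6-31G(d), 48.9 kcal/mol at M06-2X/6-311+G(d,p), 53.8 kcal/mol at ωB97X-D/def2-TZVP and 51.5 kcal/mol at ωB97M-V/def2-TZVP. The blind forecast of 48.0 kcal/mol for the barrier in free energy (low modes after Grimme, 1 M) above the reactant at its lowest located minimum at ωB97M-V/def2-TZVP//B3LYP-D3(BJ)/def2-SVP in the gas phase lies 3.5 kcal/mol under the calculated value.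

What does the saddle point look like? It has a single imaginary frequency of 455i cm-1, and the path runs in one stage. Take the bond on the methyl side now. The path has C5-C1 measuring 1.54 Å at the reactant end of the path, and then comes C5-C1 measuring 2.11 Å at the transition state. The forecast of 2.30 Å for C5-C1 is 0.19 Å longer than the calculated value.

Now turn to the methylene side. Here the path has C3-C1 measuring 1.54 Å at the reactant end of the path, and then comes C3-C1 measuring 2.16 Å at the transition state. The forecast of 2.15 Å for C3-C1 is 0.01 Å shorter than the calculated value and counts as a hit. Set the two side by side. C3-C1 at the transition state, 2.16 Å, is longer than C5-C1, 2.11 Å.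

Next, watch the motion at the saddle point: C5-C1 makes up 45% of the stretching of the two breaking bonds in the imaginary mode, and C3-C1 makes up 55% of the stretching of the two breaking bonds in the imaginary mode. Along the path C3-C1 and C5-C1 change together.

How far have the bonds come? You need one convention for that question: charges are IAO charges and bond orders are Wiberg bond orders in the IAO basis, at B3LYP-D3(BJ)/def2-SVP. The saddle point has C5-C1 with a bond order of 0.40 at the transition state and C3-C1 with a bond order of 0.38. In the emerging diene you find C5-C2 with a bond order of 1.35, C2-C8 with a bond order of 1.39 and C8-C3 with a bond order of 1.44. The departing fragment has C1-O6 with a bond order of 2.28.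

And the carbon that leaves? On C1 the calculation has a charge of 0.39 e on C1 at the reactant end of the path, and then a charge of 0.21 e on C1 at the transition state.

Put the breaking bonds on a scale of progress. C5-C1 stands at 57% of its change in bond order, and C3-C1 stands at 60% of its change in bond order. The two breaking bonds have made 59% of their change in bond order on average. The blind forecast that the transition state would be central holds: the saddle point is central.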